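The reaction as drawn carries a trimethylsilyl group and a cyclopropyl group beside its reacting atoms: `C[Si](C)(C)[C@@H:8]1[C:3](=O)[CH:7]=[C:2]1C1CC1>>C[Si](C)(C)/[CH:8]=[C:2](\C1CC1)[CH:7]=[C:3]=O`.

As drawn, from left to right, this step is an electrocyclic ring opening of a cyclobutenone to a vinylketene.

What does the reactant hold? Its four-membered ring runs from C8 to C3, on to C7 and C2, and back to C8. C3 is the carbonyl carbon, doubly bonded to its oxygen. C7 and C2 share the double bond of the ring. C7 carries one hydrogen, and C2 carries the cyclopropyl group through one of that group's ring carbons. C8 is the stereocentre of the molecule: it bears one hydrogen and the trimethylsilyl group, whose silicon also holds three methyl groups. The carbonyl carbon and the silyl-bearing carbon are therefore direct neighbours in the ring.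

Which bond is lost? C3-C8 breaks. This single bond joins the carbonyl carbon to the silyl-bearing carbon, and it is the one bond of the reactant that disappears. No pair of atoms that stands apart in the reactant becomes bonded in the product.

Which other bonds change? C3-C7 rises to a double bond. C2-C8 rises to a double bond. C7-C2 drops to a single bond.

What is new in the product? The ring is gone, and an open chain stands in its place. C3 now bears two double bonds, one to C7 and one to its oxygen, and this is the ketene end of the chain. The new double bond at the other end joins C2, with its cyclopropyl group, to C8, with its trimethylsilyl group and hydrogen.

B3LYP-D3(BJ)/def2-SVP, gas phase, for energies, geometries and harmonic frequencies alike; in this class one molecule passes through the saddle point, and both barriers count from the reactant at its lowest located minimum.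

Vibrations keep half a quantum each even at absolute zero: the zero-point energy; its change on the way to the saddle point goes into the barrier.

A correction of -1.8 kcal/mol leads from 25.1 kcal/mol in electronic energy to 23.3 kcal/mol with zero-point energy.

606 reactions of the class are counted: their median correction is -1.7 kcal/mol, and four of five run from -1.9 kcal/mol to -1.5 kcal/mol.

What to try on a further reaction of the class: take off 1.7 kcal/mol, allow a margin of 0.2 kcal/mol; at least four cases in five stayed inside that.

25.1 kcal/mol less 1.7 kcal/mol leaves 23.4 kcal/mol; computed: 23.3 kcal/mol; the gap, 0.1 kcal/mol, lies inside the margin.

How often such an estimate holds was counted on some computed cases of the class; for further cases it may hold less often.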